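`N#C[C:9]#[N+:4][O-:6].Cc1ccc(S(=O)(=O)[C:1]#[N:5])cc1`

Start with the ring of five reacting atoms at the saddle point, C9, N4, O6, C1 and N5, and keep the reaction as drawn in front of you: `N#C[C:9]#[N+:4][O-:6].Cc1ccc(S(=O)(=O)[C:1]#[N:5])cc1>>Cc1ccc(S(=O)(=O)[c:1]2[o:6][n:4][c:9](C#N)[n:5]2)cc1`. As drawn, from left to right, this step is a 1,3-dipolar cycloaddition of a nitrile oxide to a cyano group. What do you see on the left? One partner is a chain: a cyano group on C9, then C9 triple-bonded to N4, which carries the positive charge, and N4 bonded to O6, which carries the negative charge. The other partner has C1 triple-bonded to N5, and C1 stands on a sulfonyl group that also bears a benzene ring with a methyl group opposite.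

Which bonds have to be made? Two: C9-N5 forms and O6-C1 forms. On the right, C1, O6, N4, C9 and N5 stand in a five-membered ring, with the cyano group still on C9 and the sulfonyl group still on C1. C1 and N5 stay bonded, as do C9 and N4, and N4 and O6.

Now the energies. The saddle point and the minima on both sides were optimised at B3LYP-D3(BJ)/def2-SVP, and every other level you meet here is a single point on those geometries. What follows is electronic energy at B3LYP-D3(BJ)/def2-SVP in the gas phase, with each barrier counted from the complex of the two partners, wherever nothing else is named. Two questions lie open. How high is the barrier at each level? And how far does the number differ from one level to the next?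

Take the shifts ahead of the barriers themselves, one single point at a time. From B3LYP-D3(BJ)/def2-SVP to PBE0-D3(BJ)/def2-TZVP//B3LYP-D3(BJ)/def2-SVP the barrier, counted from the complex of the two partners, moves by 0.3 kcal/mol: the two values count as about the same; both barriers are in electronic energy in the gas phase. Now turn to the next single point. From B3LYP-D3(BJ)/def2-SVP to ωB97X-D/def2-TZVP//B3LYP-D3(BJ)/def2-SVP the barrier, counted from the complex of the two partners, rises by 3.2 kcal/mol; both barriers are in electronic energy in the gas phase.

What are the barriers themselves? Here is the whole list, with the geometry's own level at its head. With the saddle point and the minima on both sides kept as optimised at B3LYP-D3(BJ)/def2-SVP, the barrier in electronic energy above the complex of the two partners in the gas phase comes to 18.1 kcal/mol at B3LYP-D3(BJ)/def2-SVP, 17.1 kcal/mol at B3LYP/6-31G(d), 17.8 kcal/mol at PBE0-D3(BJ)/def2-TZVP and 21.3 kcal/mol at ωB97X-D/def2-TZVP.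

What about the two ends of the path? For the whole step the calculation has a reaction energy that comes to -44.3 kcal/mol in electronic energy between the minima at the two ends of the path at B3LYP-D3(BJ)/def2-SVP in the gas phase. Beside that value stands a reaction energy that comes to -48.1 kcal/mol in electronic energy between the minima at the two ends of the path at B3LYP/6-31G(d)//B3LYP-D3(BJ)/def2-SVP in the gas phase. Next in the list comes a reaction energy that comes to -52.5 kcal/mol in electronic energy between the minima at the two ends of the path at PBE0-D3(BJ)/def2-TZVP//B3LYP-D3(BJ)/def2-SVP in the gas phase. The list closes with a reaction energy that comes to -51.1 kcal/mol in electronic energy between the minima at the two ends of the path at ωB97X-D/def2-TZVP//B3LYP-D3(BJ)/def2-SVP in the gas phase.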